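The ring in which the bonds change has six atoms at the saddle point, and they can be picked out of the reaction as drawn: `C[C:1](=[CH2:6])[C:7](Cl)=[CH2:4].c1coc([CH:5]=[O:9])n1>>C[C:1]1=[C:7](Cl)[CH2:4][O:9][C@H:5](c2ncco2)[CH2:6]1`. Four of them are the carbons C6, C1, C7 and C4 of the chain in `[CH2:6]=[C:1](C)[C:7](=[CH2:4])Cl`. C1 carries the methyl group and C7 the chlorine. The other two are C5 and O9 of `[O:9]=[CH:5]c1ncco1`, and C5 carries the five-membered ring with its oxygen and nitrogen.

What must change in this ring? Two bonds form: C6-C5 closes at one end and C4-O9 at the other. C1-C7 rises to a double bond. C6-C1 and C7-C4 each drop to a single bond, and so does C5-O9. The step drawn here, read from left to right, is a hetero-Diels-Alder reaction of a diene with a heterodienophile.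

Where does the path cross its saddle point? The saddle point is the exo one, and it and the minima on both sides were optimised at B3LYP-D3(BJ)/def2-SVP. Every other level here is a single point on those geometries. What height does each level give to this one saddle point, and how far does each stand from the level of the geometry?

For all that comes next, unless the sentence names something else, read every energy as electronic energy at B3LYP-D3(BJ)/def2-SVP in the gas phase and every barrier as measured from the separated molecules. The calculation gives a barrier of 18.2 kcal/mol at B3LYP-D3(BJ)/def2-SVP in the gas phase, in electronic energy, above the separated molecules. With the basis set changed, the same saddle point carries a barrier of 21.5 kcal/mol at B3LYP-D3(BJ)/def2-TZVP//B3LYP-D3(BJ)/def2-SVP in the gas phase, in electronic energy, above the separated molecules. The next level brings a barrier of 20.2 kcal/mol at M06-2X/6-31G(d)//B3LYP-D3(BJ)/def2-SVP in the gas phase, in electronic energy, above the separated molecules. Its partner with the other basis set brings a barrier of 23.5 kcal/mol at M06-2X/def2-TZVP//B3LYP-D3(BJ)/def2-SVP in the gas phase, in electronic energy, above the separated molecules. Of the two levels that remain, one comes to a barrier of 23.4 kcal/mol at ωB97M-V/def2-TZVP//B3LYP-D3(BJ)/def2-SVP in the gas phase, in electronic energy, above the separated molecules. The other comes to a barrier of 23.6 kcal/mol at ωB97X-D/6-311+G(d,p)//B3LYP-D3(BJ)/def2-SVP in the gas phase, in electronic energy, above the separated molecules.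

What do the same levels say of the two ends of the step? The level of the geometry has a reaction energy of -28.8 kcal/mol at B3LYP-D3(BJ)/def2-SVP in the gas phase, in electronic energy, between the separate, relaxed molecules of the two sides. In the same order of levels, next comes a reaction energy of -22.1 kcal/mol at B3LYP-D3(BJ)/def2-TZVP//B3LYP-D3(BJ)/def2-SVP in the gas phase, in electronic energy, between the separate, relaxed molecules of the two sides. Then stands a reaction energy of -35.5 kcal/mol at M06-2X/6-31G(d)//B3LYP-D3(BJ)/def2-SVP in the gas phase, in electronic energy, between the separate, relaxed molecules of the two sides. After it comes a reaction energy of -30.5 kcal/mol at M06-2X/def2-TZVP//B3LYP-D3(BJ)/def2-SVP in the gas phase, in electronic energy, between the separate, relaxed molecules of the two sides. The fifth level has a reaction energy of -30.5 kcal/mol at ωB97M-V/def2-TZVP//B3LYP-D3(BJ)/def2-SVP in the gas phase, in electronic energy, between the separate, relaxed molecules of the two sides. The sixth has a reaction energy of -29.8 kcal/mol at ωB97X-D/6-311+G(d,p)//B3LYP-D3(BJ)/def2-SVP in the gas phase, in electronic energy, between the separate, relaxed molecules of the two sides.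

How large is each shift of the barrier, set against the level of the geometry? Taking the levels in the same order, in electronic energy in the gas phase, the change from B3LYP-D3(BJ)/def2-SVP to B3LYP-D3(BJ)/def2-TZVP//B3LYP-D3(BJ)/def2-SVP raises the barrier, counted from the separated molecules, by 3.3 kcal/mol. Next, in electronic energy in the gas phase, the change from B3LYP-D3(BJ)/def2-SVP to M06-2X/6-31G(d)//B3LYP-D3(BJ)/def2-SVP raises the barrier, counted from the separated molecules, by 2.0 kcal/mol. Then, in electronic energy in the gas phase, the change from B3LYP-D3(BJ)/def2-SVP to M06-2X/def2-TZVP//B3LYP-D3(BJ)/def2-SVP raises the barrier, counted from the separated molecules, by 5.3 kcal/mol. For the fifth level, in electronic energy in the gas phase, the change from B3LYP-D3(BJ)/def2-SVP to ωB97M-V/def2-TZVP//B3LYP-D3(BJ)/def2-SVP raises the barrier, counted from the separated molecules, by 5.2 kcal/mol. For the sixth, in electronic energy in the gas phase, the change from B3LYP-D3(BJ)/def2-SVP to ωB97X-D/6-311+G(d,p)//B3LYP-D3(BJ)/def2-SVP raises the barrier, counted from the separated molecules, by 5.4 kcal/mol.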